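The bonds to be made and broken stand in the reaction `N=[C:4]=[CH2:3].C/N=[CH:8]\[CH3:2]>>[H]/N=[CH:4]\[CH3:3].CN=[C:8]=[CH2:2]`: C3-H2 and C4-H8 form, C2-H2 and C8-H8 break. Its class: steps of two public data sets, computed anew, in which bonds between the same elements form, break and change their order in the same pattern. The molecule `[CH2:3]=[C:4]=N` is the parent ketenimine. Its central carbon C4 is double-bonded on one side to the methylene carbon C3 and on the other to a nitrogen that carries one hydrogen; C4 itself bears no hydrogen. The partner `[CH3:2]/[CH:8]=N\C` is an imine. Its carbon C8 is double-bonded to a nitrogen that carries a methyl group, and C8 also bears the hydrogen H8 and a second methyl group, whose carbon is C2. H2 is one of the three hydrogens on C2. Neither molecule holds a formal charge or a ring, and the methyl group on nitrogen and the hydrogen on the other nitrogen stand outside the list of reacting atoms. The step passes two hydrogens from the imine to the ketenimine: H2 goes from C2 to C3, and H8 goes from C8 to C4. At the saddle point C2, H2, C3, C4, H8 and C8 form a ring of six atoms. C2-C8 rises to a double bond and C3-C4 drops to a single bond. The product `[H]/N=[CH:4]\[CH3:3]` is an imine in which C4 now bears the former H8 and C3 has become a methyl carbon. The product `[CH2:2]=[C:8]=NC` is a ketenimine with a methyl group on its nitrogen, in which C8 has lost its hydrogen and C2 is now a methylene end. Counted from the separated molecules: electronic energies, gas phase, geometries from B3LYP-D3(BJ)/def2-SVP throughout. From M06-2X/def2-TZVP to ωB97M-V/def2-TZVP this step's barrier goes from 68.0 kcal/mol to 67.9 kcal/mol: by -0.1 kcal/mol. For that change the class's median is +0.4 kcal/mol over 71 steps computed alike; eight of ten lie between -0.2 kcal/mol and +1.1 kcal/mol; this step lies inside that span. A small median move, +0.4 kcal/mol: what counts on a next step of this class computed alike is the allowance, 0.7 kcal/mol around the barrier at M06-2X/def2-TZVP with the median added: it held in eight of ten or more of these steps. On this step itself 68.0 kcal/mol with the median added gives 68.4 kcal/mol, 0.5 kcal/mol from the 67.9 kcal/mol at ωB97M-V/def2-TZVP: within that allowance; without the median added the miss is 0.1 kcal/mol; this step is one of the 71 steps counted.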